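`COC(=O)[C:9]1=[CH:1][CH:8]=[CH:7][S:2][C:5]1(C)C`

What can be said before any energy is known? C5, the saturated ring carbon, carries two methyl groups and is bonded to S2. Its other ring neighbour, C9, carries the ester group. On the far side of the sulfur, S2 is bonded to C7, which carries a hydrogen. The step as drawn is `COC(=O)[C:9]1=[CH:1][CH:8]=[CH:7][S:2][C:5]1(C)C>>COC(=O)[C:9](/[CH:1]=[CH:8]\[CH:7]=[S:2])=[C:5](C)C`. As drawn, from left to right, this step is a six-electron ring opening of a 2H-thiopyran, in which the bond from sulfur to the saturated ring carbon breaks, to an open-chain thiocarbonyl compound with a cis middle double bond. Reading the two structures bond by bond, S2-C5 breaks, and S2-C7 rises to a double bond. C5-C9 and C1-C8 each rise to a double bond, while C9-C1 and C8-C7 each drop to a single bond.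

What should that cost? The forecaster reasoned that the new carbon-sulfur π bond would be a weak bond compared with the single bond it replaces. It expected the open form to sit well above the ring despite its conjugation. The forecaster thought the transition state would give up much of the S2-C5 bond while gaining only part of the conjugation. It concluded that the barrier should lie well above the product.

What has to be fixed before a barrier means anything? The setting, unless another is named: electronic energy, ωB97M-V/def2-TZVP//B3LYP-D3(BJ)/def2-SVP, the gas phase, with a barrier measured from the reactant at its lowest located minimum.

How high, then, is the saddle point? The calculation finds a barrier that comes to 29.8 kcal/mol in electronic energy above the reactant at its lowest located minimum at ωB97M-V/def2-TZVP//B3LYP-D3(BJ)/def2-SVP in the gas phase. The blind forecast of 30.0 kcal/mol for the barrier in electronic energy above the reactant at its lowest located minimum at ωB97M-V/def2-TZVP//B3LYP-D3(BJ)/def2-SVP in the gas phase proved 0.2 kcal/mol too high, which counts as a hit.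

Is the bare electronic energy the quantity one wants, though? One step on from it stands a barrier that comes to 28.4 kcal/mol in electronic energy with zero-point energy above the reactant at its lowest located minimum at ωB97M-V/def2-TZVP//B3LYP-D3(BJ)/def2-SVP in the gas phase. The next kind of energy brings a barrier that comes to 28.5 kcal/mol in enthalpy above the reactant at its lowest located minimum at ωB97M-V/def2-TZVP//B3LYP-D3(BJ)/def2-SVP in the gas phase. Then comes a barrier that comes to 28.3 kcal/mol in free energy (harmonic, 1 atm) above the reactant at its lowest located minimum at ωB97M-V/def2-TZVP//B3LYP-D3(BJ)/def2-SVP in the gas phase. Does the treatment of the low modes shift this? The computed answer is a barrier that comes to 28.2 kcal/mol in free energy (low modes after Grimme, 1 atm) above the reactant at its lowest located minimum at ωB97M-V/def2-TZVP//B3LYP-D3(BJ)/def2-SVP in the gas phase.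

Which standard state is meant? A standard state is the pressure or concentration at which each species is taken to stand when its free energy is quoted, and for a dissolved species it is a fixed concentration. With the harmonic count, that choice gives a barrier that comes to 28.3 kcal/mol in free energy (harmonic, 1 M) above the reactant at its lowest located minimum at ωB97M-V/def2-TZVP//B3LYP-D3(BJ)/def2-SVP in the gas phase. With the low modes after Grimme, it gives a barrier that comes to 28.2 kcal/mol in free energy (low modes after Grimme, 1 M) above the reactant at its lowest located minimum at ωB97M-V/def2-TZVP//B3LYP-D3(BJ)/def2-SVP in the gas phase.

From where is all this counted? The minimum at the reactant end of the path is a starting point of its own, and from it one finds a barrier that comes to 29.8 kcal/mol in electronic energy above the minimum at the reactant end of the path at ωB97M-V/def2-TZVP//B3LYP-D3(BJ)/def2-SVP in the gas phase.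

Where does the step lead? The path has a reaction energy that comes to 25.0 kcal/mol in electronic energy between the minima at the two ends of the path at ωB97M-V/def2-TZVP//B3LYP-D3(BJ)/def2-SVP in the gas phase. The geometry level has a reaction energy that comes to 20.6 kcal/mol in electronic energy between the minima at the two ends of the path at B3LYP-D3(BJ)/def2-SVP in the gas phase. The step has a reaction energy that comes to 20.7 kcal/mol in electronic energy between the reactant and the product, each at its lowest located minimum at ωB97M-V/def2-TZVP//B3LYP-D3(BJ)/def2-SVP in the gas phase. The blind forecast of 15.0 kcal/mol for the reaction energy in electronic energy between the reactant and the product, each at its lowest located minimum at ωB97M-V/def2-TZVP//B3LYP-D3(BJ)/def2-SVP in the gas phase proved 5.7 kcal/mol too low.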